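The diene `C/[CH:7]=[CH:9]/[CH:8]=[CH:5]/Cl` carries a methyl group on its terminal carbon C7 and a chlorine on its other terminal carbon C5, with C9 and C8 between them. The aldehyde `C1COC([CH:3]=[O:2])O1` carries a five-membered ring with two oxygens on its carbonyl carbon C3, and O2 is the carbonyl oxygen. The two give `C[C@H:7]1[CH:9]=[CH:8][C@@H:5](Cl)[O:2][C@H:3]1C1OCCO1`. As drawn, from left to right, this step is a hetero-Diels-Alder reaction of a diene with a heterodienophile. C7-C3 and C5-O2 form, and the new six-membered ring runs O2, C3, C7, C9, C8, C5. C9-C8 rises to a double bond, while C7-C9, C8-C5 and C3-O2 each drop to a single bond. At the saddle point the reacting atoms form a ring of six atoms, and the arrangement is endo.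

How high should the climb be? The forecaster reasoned that a carbonyl partner with no strong activation would be sluggish. The forecaster judged the diene to be only modestly electron-rich. The forecaster argued that nothing would polarize the pair toward each other. It expected the endo arrangement to add a further cost from the ring on C3. From this the forecaster inferred a figure for the barrier. And the energy of reaction? The forecaster reasoned that the loss of the strong carbonyl pi bond would make the step less favourable than an all-carbon counterpart. It expected the chlorine beside the ring oxygen to lend the product some stabilization. From this the forecaster inferred a figure for the reaction energy.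

Unless something else is named, barriers are counted from the separated molecules and given in electronic energy, in the gas phase, at ωB97M-V/def2-TZVP//B3LYP-D3(BJ)/def2-SVP. The calculation finds a barrier that comes to 18.7 kcal/mol in electronic energy above the separated molecules at ωB97M-V/def2-TZVP//B3LYP-D3(BJ)/def2-SVP in the gas phase. The blind forecast of 30.0 kcal/mol for the barrier in electronic energy above the separated molecules at ωB97M-V/def2-TZVP//B3LYP-D3(BJ)/def2-SVP in the gas phase turned out 11.3 kcal/mol too high.

A second starting point lies at the reactant end of the path, where the two partners sit as a complex. The saddle point stands at a barrier that comes to 20.5 kcal/mol in electronic energy above the complex of the two partners at ωB97M-V/def2-TZVP//B3LYP-D3(BJ)/def2-SVP in the gas phase. The gap between the two zeros can also be read at the level of the geometries. Counted from the complex of the two partners the barrier in electronic energy at B3LYP-D3(BJ)/def2-SVP in the gas phase is 4.7 kcal/mol higher than counted from the separated molecules. The depth of the complex is no sharp number here: in a double-zeta basis close partners borrow each other's basis functions, and that lowers both the complex and the transition state by a few kcal/mol against the separated molecules.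

The level of theory is the next thing to vary, on one fixed set of structures. One set of structures, the saddle point and the minima on both sides as optimised at B3LYP-D3(BJ)/def2-SVP, gives a barrier in electronic energy above the separated molecules in the gas phase of 12.9 kcal/mol at B3LYP-D3(BJ)/def2-SVP, 24.1 kcal/mol at B3LYP/6-31G(d), 19.2 kcal/mol at M06-2X/def2-TZVP, 18.4 kcal/mol at ωB97X-D/6-311+G(d,p) and 18.7 kcal/mol at ωB97M-V/def2-TZVP. Each of these can be set against the level of the geometries. For the first pair, from B3LYP-D3(BJ)/def2-SVP to B3LYP/6-31G(d)//B3LYP-D3(BJ)/def2-SVP the barrier, counted from the separated molecules, rises by 11.2 kcal/mol; both barriers are in electronic energy in the gas phase. Next, from B3LYP-D3(BJ)/def2-SVP to M06-2X/def2-TZVP//B3LYP-D3(BJ)/def2-SVP the barrier, counted from the separated molecules, rises by 6.3 kcal/mol; both barriers are in electronic energy in the gas phase. And in the third pair, from B3LYP-D3(BJ)/def2-SVP to ωB97X-D/6-311+G(d,p)//B3LYP-D3(BJ)/def2-SVP the barrier, counted from the separated molecules, rises by 5.5 kcal/mol; both barriers are in electronic energy in the gas phase.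

Where does the step lead? The path has a -28.3 kcal/mol reaction energy in electronic energy between the minima at the two ends of the path at ωB97M-V/def2-TZVP//B3LYP-D3(BJ)/def2-SVP in the gas phase. The same path has a -26.8 kcal/mol reaction energy in electronic energy between the minima at the two ends of the path at B3LYP-D3(BJ)/def2-SVP in the gas phase. The two sides have a -30.1 kcal/mol reaction energy in electronic energy between the separate, relaxed molecules of the two sides at ωB97M-V/def2-TZVP//B3LYP-D3(BJ)/def2-SVP in the gas phase. The blind forecast of -20.0 kcal/mol for the reaction energy in electronic energy between the separate, relaxed molecules of the two sides at ωB97M-V/def2-TZVP//B3LYP-D3(BJ)/def2-SVP in the gas phase turned out 10.1 kcal/mol too high.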